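`C#[C:10][C@@H:12](C)[O:7][CH:16]=[O:5]>>[O+:5]#[C-:16].C[CH:12]=[O:7].C#[CH:10]` and `[H]/[N:4]=[C:6]1\[O:11][CH2:8][O:9][CH2:15]1>>[NH:4]1[C:6](=[O:11])[CH2:15]1.[O:9]=[CH2:8]` are the two reactions of this case, called the first reaction and the second reaction in what follows. How does the gap between the barrier of the formate ester's fragmentation and the barrier of the cyclic imidate's ring contraction compare in electronic energy and in free energy?

The first reaction starts from `C#[C:10][C@@H:12](C)[O:7][CH:16]=[O:5]`, the formate ester of a secondary alcohol that has an alkyne next to the carbinol carbon. C12 is the stereocentre. It carries four different things: a methyl group, a hydrogen, the ethynyl carbon C10 and the ester oxygen O7. O7 leads on to the formyl carbon C16, which holds the hydrogen H16 and the carbonyl oxygen O5. The far end of the alkyne is a terminal carbon with a hydrogen of its own; this carbon and the methyl group are spectators and bear no label.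

The formyl hydrogen leaves its carbon, and C16-H16 breaks. The ethynyl group leaves the stereocentre, and C12-C10 breaks. The ester linkage O7-C16 breaks too. One bond, C10-H16, forms, and it puts the formyl hydrogen on the carbon that C12 has given up. C12-O7 rises to a double bond. Five of the six named atoms, namely C10, C12, O7, C16 and H16, form a ring at the saddle point; O5 stands outside it, joined to C16 by a bond that changes as well. At the end there are three small molecules where there was one ester: acetylene `C#[CH:10]`, acetaldehyde `C[CH:12]=[O:7]` and carbon monoxide `[O+:5]#[C-:16]`, which is drawn with a triple bond and two formal charges. C12 is now an aldehyde carbon and a stereocentre no longer.

The second reaction starts from `[H]/[N:4]=[C:6]1\[O:11][CH2:8][O:9][CH2:15]1`, a five-membered ring with an imino group attached from outside. The ring runs from C6 through O11, C8, O9 and C15 and returns to C6. C8 is a methylene group between the two oxygen atoms, and C15 is a methylene group between O9 and C6. C6 bears the exocyclic double bond to N4, and N4 holds one hydrogen.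

Here N4-C15 forms, C15-O9 breaks and C8-O11 breaks. O9-C8 rises to a double bond, C6-O11 rises to a double bond, and N4-C6 drops to a single bond. The reacting atoms form a ring of six atoms at the saddle point: the five atoms of the starting ring and N4. Two molecules result. One is `[NH:4]1[C:6](=[O:11])[CH2:15]1`, a three-membered lactam in which the nitrogen bridges the carbonyl carbon and the methylene carbon. The other is formaldehyde, `[O:9]=[CH2:8]`.

Read off the drawings, the two reactions have points in common. Each expels a small aldehyde, and in each a carbon-oxygen single bond of the starting material ends as a carbonyl group. They also part in much. One starts from an open chain and ends as three open fragments; the other starts from a ring and ends as two molecules, one of them a new ring. The ester contains no nitrogen, the imidate no alkyne. The hydrogen on the nitrogen of the imidate is still there at the end, and both of its methylene groups keep their hydrogens. The comparison covers two computed paths and makes no claim about others.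

On the atoms involved, in the first reaction a hydrogen is among the atoms whose bonds form or break, in the second reaction none is; both start from one molecule and end as more than one.

The level is ωB97M-V/def2-TZVP on geometries from B3LYP-D3(BJ)/def2-SVP in the gas phase throughout; each barrier is counted from the minimum at the reactant end of the path. A frequency calculation at B3LYP-D3(BJ)/def2-SVP gives the zero-point and thermal terms; the temperature is 298.15 K. The first reaction's barrier in kcal/mol: electronic energy 68.9; with zero-point energy 63.6; enthalpy 63.9; free energy (harmonic, 1 atm) 63.3; free energy (low modes after Grimme, 1 M) 63.4. From electronic energy to free energy, the second reaction's barrier in kcal/mol reads 67.3 (electronic energy), 62.6 (zero-point energy added), 63.4 (enthalpy), 62.0 (free energy, harmonic, 1 atm), 62.0 (free energy, low modes after Grimme, 1 M). A move of the standard state from 1 atm to 1 M changes neither free-energy barrier: one species goes in and one saddle point comes out in each reaction. The low modes' treatment after Grimme moves the first reaction's barrier by +0.1 and the second's by 0.0 kcal/mol in the last step, apart from the standard state.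

With H16 passing from the formyl carbon to the alkyne carbon, the formate belongs to a family of computed hydrogen shifts, and -5.3 kcal/mol is the first reaction's zero-point step; the 830 reactions from one molecule, where a hydrogen goes from carbon to carbon, have a median of -3.7, with the first tenth at -5.2 and the last at -2.7 kcal/mol: it lies below the first. The imidate, whose six reacting atoms close a ring at the saddle point, has a family of its own: -4.7 kcal/mol is the second reaction's zero-point step; the 117 reactions from one molecule with no hydrogen among the atoms whose bonds form or break, whose changing bonds close a ring of six, have a median of -2.2, with the first tenth at -3.9 and the last at -0.5 kcal/mol: it lies below the first. For the formate and the imidate side by side, zero-point energy shifts the first reaction's barrier by -5.3 and the second reaction's by -4.7 kcal/mol; 0.6 kcal/mol lies between the two steps, and the lower one is the first reaction's. Counting the bonds to hydrogen off the drawings gives six in the formate ester and five in the imidate; the first reaction has six modes above 2,500 cm-1 in the reactant and five at the saddle point; the second has five and five; in both the first count equals the number of bonds to hydrogen atoms. In the formate C16-H16 breaks and C10-H16 forms, and the modes above 2,500 cm-1 move the first reaction's barrier by -4.4 and the second's by +0.4 kcal/mol: the first reaction's part is the lower by 4.8 kcal/mol; all other modes together move the first's by -0.9 and the second's by -5.1 kcal/mol. Across computed pairs built like the present one, the zero-point step is the lower where a hydrogen is among the atoms whose bonds form or break, as in 78 of 100 pairs of this kind. The modes above 2,500 cm-1 are the stretches of the bonds to hydrogen; in the first reaction the hydrogen whose bond breaks has no such stretch at the saddle point, and that stretch's zero-point energy comes off the barrier. Returning to the formate's fragmentation and the imidate's ring contraction, the first reaction's barrier less the second's is +1.6 kcal/mol in electronic energy and +1.4 kcal/mol in free energy (low modes after Grimme, 1 M): the gap moves by no more than 1.0 kcal/mol.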